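`O=c1o[cH:3][c:1](C(F)(F)F)[cH:8][cH:7]1.C1CC1[C:5]#[CH:9]`

Study notes, pyrone plus alkyne. On the pyrone, C3 carries the ring oxygen and sits next to C1, which bears the trifluoromethyl group, while C7 is bonded to the carbonyl carbon and to C8. On the alkyne, C5 carries the cyclopropyl group and C9 is the terminal carbon with its hydrogen. The reaction as drawn: `O=c1o[cH:3][c:1](C(F)(F)F)[cH:8][cH:7]1.C1CC1[C:5]#[CH:9]>>O=C1O[C@@H:3]2[C:1](C(F)(F)F)=[CH:8][C@H:7]1[CH:9]=[C:5]2C1CC1`. As drawn, from left to right, this step is a Diels-Alder reaction of a 2-pyrone with an alkyne. Two bonds form, C7-C9 and C3-C5. C8-C1 rises to a double bond, C1-C3 and C7-C8 drop to single bonds, and C5-C9 drops from a triple to a double bond.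

The forecaster reasoned that an alkyne should be a poorer partner than an alkene, since its linear framework would have to bend on the way up. The forecaster expected the trifluoromethyl group to lower the frontier orbitals of the pyrone and the cyclopropyl group to raise the occupied orbital of the alkyne. It thought this pairing would help somewhat. It judged that the barrier should end up somewhat above that of a simple diene with an activated alkene. For the reaction energy the forecaster reasoned that trading two pi bonds for two sigma bonds should pay strongly. It expected the lost cyclic delocalization of the pyrone and the bicyclic lactone bridge to temper that gain.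

Now the climb itself. Energies are given in electronic energy at ωB97M-V/def2-TZVP//B3LYP-D3(BJ)/def2-SVP in the gas phase, unless something else is named, and a barrier is counted from the separated molecules. The calculation gives a barrier in electronic energy above the separated molecules at ωB97M-V/def2-TZVP//B3LYP-D3(BJ)/def2-SVP in the gas phase that comes to 22.2 kcal/mol. The blind forecast of 26.0 kcal/mol for the barrier in electronic energy above the separated molecules at ωB97M-V/def2-TZVP//B3LYP-D3(BJ)/def2-SVP in the gas phase came out 3.8 kcal/mol too high.

Next on the ladder comes a barrier in electronic energy with zero-point energy above the separated molecules at ωB97M-V/def2-TZVP//B3LYP-D3(BJ)/def2-SVP in the gas phase that comes to 23.1 kcal/mol. The step to enthalpy brings a barrier in enthalpy above the separated molecules at ωB97M-V/def2-TZVP//B3LYP-D3(BJ)/def2-SVP in the gas phase that comes to 22.6 kcal/mol. Free energy then enters with a barrier in free energy (harmonic, 1 atm) above the separated molecules at ωB97M-V/def2-TZVP//B3LYP-D3(BJ)/def2-SVP in the gas phase that comes to 35.7 kcal/mol. Going from electronic energy to free energy (harmonic, 1 atm) at B3LYP-D3(BJ)/def2-SVP in the gas phase raises the barrier, counted from the separated molecules, by 13.5 kcal/mol. The treatment of low modes after Grimme places the entropy of each vibration between that of a harmonic oscillator and that of a free rotor, the softer the vibration the closer to the rotor, and it leaves zero-point energy and enthalpy harmonic. That treatment yields a barrier in free energy (low modes after Grimme, 1 atm) above the separated molecules at ωB97M-V/def2-TZVP//B3LYP-D3(BJ)/def2-SVP in the gas phase that comes to 36.6 kcal/mol. The other standard state brings a barrier in free energy (harmonic, 1 M) above the separated molecules at ωB97M-V/def2-TZVP//B3LYP-D3(BJ)/def2-SVP in the gas phase that comes to 33.8 kcal/mol. With both changes in place there is a barrier in free energy (low modes after Grimme, 1 M) above the separated molecules at ωB97M-V/def2-TZVP//B3LYP-D3(BJ)/def2-SVP in the gas phase that comes to 34.8 kcal/mol.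

Now the same geometries at other levels. Keeping the structures of the saddle point and of the minima on both sides as B3LYP-D3(BJ)/def2-SVP gave them, the barrier in electronic energy above the separated molecules in the gas phase is 17.6 kcal/mol at B3LYP-D3(BJ)/def2-SVP, 26.2 kcal/mol at B3LYP/6-31G(d), 21.6 kcal/mol at B3LYP-D3(BJ)/def2-TZVP, 24.9 kcal/mol at ωB97X-D/def2-TZVP and 22.2 kcal/mol at ωB97M-V/def2-TZVP. Level by level, going from B3LYP-D3(BJ)/def2-SVP to B3LYP/6-31G(d)//B3LYP-D3(BJ)/def2-SVP, in electronic energy in the gas phase, raises the barrier, counted from the separated molecules, by 8.6 kcal/mol. Next, going from B3LYP-D3(BJ)/def2-SVP to B3LYP-D3(BJ)/def2-TZVP//B3LYP-D3(BJ)/def2-SVP, in electronic energy in the gas phase, raises the barrier, counted from the separated molecules, by 4.0 kcal/mol. Finally, going from B3LYP-D3(BJ)/def2-SVP to ωB97X-D/def2-TZVP//B3LYP-D3(BJ)/def2-SVP, in electronic energy in the gas phase, raises the barrier, counted from the separated molecules, by 7.3 kcal/mol.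

Now where the step leads. The path ends on a -34.6 kcal/mol reaction energy in electronic energy between the minima at the two ends of the path at ωB97M-V/def2-TZVP//B3LYP-D3(BJ)/def2-SVP in the gas phase. The same two ends carry a -30.3 kcal/mol reaction energy in electronic energy between the minima at the two ends of the path at B3LYP-D3(BJ)/def2-SVP in the gas phase. The separate molecules give a -40.6 kcal/mol reaction energy in electronic energy between the separate, relaxed molecules of the two sides at ωB97M-V/def2-TZVP//B3LYP-D3(BJ)/def2-SVP in the gas phase. The blind forecast of -21.0 kcal/mol for the reaction energy in electronic energy between the separate, relaxed molecules of the two sides at ωB97M-V/def2-TZVP//B3LYP-D3(BJ)/def2-SVP in the gas phase came out 19.6 kcal/mol too high.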